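Begin with the bonds to be made and broken, labelled on the atoms of `[CH:6]#[N+:9][S-:5].C[C:1](C)=[CH:4]c1ccc(Cl)cc1>>C[C:1]1(C)[S:5][N:9]=[CH:6][C@H:4]1c1ccc(Cl)cc1`. As drawn, from left to right, this step is a 1,3-dipolar cycloaddition of a nitrile sulfide to an alkene. What do you have to make? C6-C4 forms, and S5-C1 forms. What do you have to break? No bond is lost outright: C4-C1 drops to a single bond, and C6-N9, triple in the nitrile sulfide, drops to a double bond. Now look at the two molecules. In the nitrile sulfide, C6 bears one hydrogen, N9 carries the formal positive charge and S5 the formal negative charge. In the alkene, C1 bears two methyl groups, and C4 bears one hydrogen and a phenyl ring with chlorine in the para position. What do you get? You get a five-membered ring, read round as C1, S5, N9, C6, C4, with no formal charge left on it. C4 is a stereocentre in the product, drawn with one defined configuration. A barrier is counted from the separated molecules; the structures are the gas-phase ones throughout, and a solvent model is laid on them in single-point calculations; the level is B3LYP-D3(BJ)/def2-SVP throughout, and the kind of energy is electronic. This step's barrier is 5.2 kcal/mol in the gas phase and 6.6 kcal/mol in a conductor-like polarizable continuum model of toluene; the shift with the change of medium is +1.4 kcal/mol. Looking at all 570 counted steps of this class, the same change of medium shifts the barrier by +1.4 kcal/mol in the median, and by +0.9 kcal/mol to +2.3 kcal/mol in eight of ten; this step is one of the counted; it lies within that span. Turning to a further step of this class, its barrier in the gas phase plus 1.4 kcal/mol stands for the one in the conductor-like model of toluene, in most cases within 0.9 kcal/mol, the span's greatest distance from the median; the margin speaks of the shift alone and leaves open whether the continuum model is right; more than half of the median shift is margin here (0.9 kcal/mol of 1.4 kcal/mol): the direction carries to a further step, the size much less so. For the step at hand, 5.2 kcal/mol plus 1.4 kcal/mol gives 6.6 kcal/mol, the very value computed in the conductor-like model of toluene, to the tenth; with nothing added the gap would be 1.4 kcal/mol.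

How often such an estimate holds was counted on some computed cases of the class; for further cases it may hold less often.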